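In `C/[N:6]=[N+:7](\C)[N-:4]C(=O)C(F)(F)F.COC[CH:5]=[CH2:2]>>COC[C@@H:5]1[N:4](C(=O)C(F)(F)F)[N:7](C)[N:6](C)[CH2:2]1` two bonds have to be made, N6-C2 and N4-C5. N6-N7 drops to a single bond, and C2-C5 drops to a single bond. No connection is severed outright: every pair of atoms joined in a reactant stays joined in the product. The step drawn here, read from left to right, is a 1,3-dipolar cycloaddition of an azimine to an alkene.

The azimine `C/[N:6]=[N+:7](\C)[N-:4]C(=O)C(F)(F)F` is an open chain of three nitrogen atoms. N6 stands at one end of the chain, N7 in the middle and N4 at the other end. As drawn, N7 carries the formal positive charge and N4 the formal negative charge, while N6 is formally neutral and joined to N7 by the double bond. Each nitrogen bears one substituent. N6 and N7 each carry a methyl group. N4 carries a trifluoroacetyl group, which places a carbonyl carbon directly on N4 and a trifluoromethyl group on that carbonyl carbon.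

The alkene `COC[CH:5]=[CH2:2]` has two reacting carbons with different substituents. C2 is a bare methylene end, with two hydrogens and no other group. C5 carries one hydrogen and a methoxymethyl group, so a methylene group stands next to C5 and links it to the ether oxygen.

Each end of the nitrogen chain meets one alkene carbon: the methyl-bearing N6 bonds to the methylene end C2, and the acylated N4 bonds to the substituted carbon C5. The product `COC[C@H:5]1[CH2:2][N:6](C)[N:7](C)[N:4]1C(=O)C(F)(F)F` is a saturated five-membered ring of three nitrogen atoms and two carbon atoms, and its formal charges are gone. In that ring, C2 stands between N6 and C5, and N7 stands between N4 and N6. All three nitrogens keep their substituents, and the methoxymethyl group stays on C5, which is drawn with a defined configuration in the product. The transition state of this step has the exo shape.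

At B3LYP-D3(BJ)/def2-SVP in the gas phase: electronic energies, counted from the complex of the two partners; a bond's progress is the share made of its change in Wiberg bond order between the path's two ends. The step has a barrier of 11.7 kcal/mol and a reaction energy of -28.9 kcal/mol. At the saddle point N6-C2 measures 2.01 Å (bond order 0.46) and N4-C5 measures 2.24 Å (bond order 0.30). The 45 steps of its class, computed alike, have a median of 39% for how far the two forming bonds have come at the saddle point, and eight of ten lie between 35% and 41%; here it is 39% on the mean: this step lies inside that span. Halved at the median of their reaction energies, -26.9 kcal/mol, these steps show a median of 38% at the saddle points of the more downhill half and of 40% in the other half: in this class the bonds have come less far at the saddle points of the more downhill steps; this step is of the more downhill half. Three classes, computed alike and ordered by their median reaction energies, each with that median and, behind it, the median of how far the bonds have come at its saddle points: a diimide reduction of an alkyne, 67 steps: -89.5 kcal/mol, 15%; this step's class, 45 steps: -26.9 kcal/mol, 39%; a loss of dinitrogen from a 2,5-disubstituted tetrazole to a nitrile imine, 74 steps: +20.4 kcal/mol, 68%. A next step of this step's class has 4 points to allow for around the class's median: eight of ten or more of its steps keep within that; less far the more downhill that next step is.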